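A: Take `COc1cccc([C:6]#[N+:8][C-:3](C)[CH:1]=[CH2:2])c1>>COc1cccc([C:6]2=[N:8][C:3](C)=[CH:1][CH2:2]2)c1`. C6 carries a phenyl ring with a methoxy group meta to it, and C6 is triply bonded to N8. N8 bears the formal plus charge. Its neighbour C3 bears the formal minus charge, a methyl group and C1. C1 is a vinyl carbon, doubly bonded to the methylene end C2.

B: Now the same atoms on the right-hand side, please.

A: C6, N8, C3, C1 and C2 make up a five-membered ring there, and neither formal charge remains. The methyl group still sits on C3, and the methoxy-bearing phenyl ring still sits on C6. C2 now carries its two hydrogens between C1 and C6.

B: Then list the bonds that the drawing asks for.

A: One new bond, C6-C2, forms and closes the ring. C3-C1 rises to a double bond, C1-C2 drops to a single bond, and C6-N8 drops from a triple to a double bond. The atoms at the two ends of the new bond are C6, next to the phenyl ring, and C2, the methylene end.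

B: Give the step its name.

A: The step drawn here, read from left to right, is a 1,5-electrocyclisation of a C-vinyl nitrile ylide.

B: Fix the terms for the walk along it.

A: Unless something else is named, barriers are counted from the minimum at the reactant end of the path and given in electronic energy, in the gas phase, at B3LYP-D3(BJ)/def2-SVP. By bond order is meant the Wiberg bond order in the IAO basis. Along the path the bonds change in one stage.

B: How far apart are C6 and C2 on the way to the top?

A: In the calculation, at 24% of the stretch of the path in which the bonds change, the electronic energy at B3LYP-D3(BJ)/def2-SVP in the gas phase is 9.8 kcal/mol above the minimum at the reactant end of the path, with C6-C2 at 2.54 Å (bond order 0.24).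

B: Where does the transition state lie?

A: 32% of the stretch of the path in which the bonds change lies before the transition state. Judged by how far the bond change has come at the transition state, 24% (under 40% early, over 60% late), the transition state is early; the per cent of the stretch says where it lies on the way, which is another measure.

B: How high does the path stand at that saddle point?

A: The climb comes out as a barrier of 10.2 kcal/mol above the minimum at the reactant end of the path, in electronic energy at B3LYP-D3(BJ)/def2-SVP in the gas phase. Beside it stands a barrier of 8.2 kcal/mol above the minimum at the reactant end of the path, in electronic energy at ωB97M-V/def2-TZVP//B3LYP-D3(BJ)/def2-SVP in the gas phase.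

B: Where has C6-C2 reached the midpoint of its change?

A: C6-C2 has made half of its change by 51% of the stretch of the path in which the bonds change.

B: Take C6-C2 once more, on the far side of the top.

A: On that side, the calculation finds that at 99% of the stretch of the path in which the bonds change, the electronic energy at B3LYP-D3(BJ)/def2-SVP in the gas phase is 30.3 kcal/mol below the minimum at the reactant end of the path, with C6-C2 at 1.66 Å (bond order 0.96). From the point at 99% of that stretch the energy has 15.0 kcal/mol yet to fall to the minimum at the product end of the path. The step as drawn has a -45.3 kcal/mol reaction energy between the minima at the two ends of the path, in electronic energy at B3LYP-D3(BJ)/def2-SVP in the gas phase. With the geometries unchanged, a better level, ωB97M-V/def2-TZVP, gives this step a reaction energy of -53.5 kcal/mol.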